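Question: what number is "the barrier" of the step `C[C:10]1=[CH:6][CH2:9][CH2:5][CH:11]=[C:12]1c1ccoc1.[CH2:4]=[CH2:1]>>C[c:10]1[cH:6][cH:9][cH:5][cH:11][c:12]1-c1ccoc1.[CH3:4][CH3:1]`, and how does that number depend on what is counted?

Two bonds break, H9-C9 and C5-H5, and two form, H9-C4 and H5-C1. The step drawn here, read from left to right, is a transfer of two hydrogens from a dihydroarene to an alkene, drawn as one step. C9 and C5 are neighbouring ring carbons, and each gives up one of the hydrogens named. C4 and C1 are the two carbons of the alkene, and they take up those hydrogens. In the drawing, the six-membered ring of `CC1=CCCC=C1c1ccoc1` becomes the benzene ring of `Cc1ccccc1-c1ccoc1`, while C4-C1 drops to a single bond. Two questions stay open. How high does the saddle point stand above the separated molecules? How far does that number move when the kind of energy changes, and how far when the level changes?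

Here the level is ωB97M-V/def2-TZVP//B3LYP-D3(BJ)/def2-SVP in the gas phase, energies are told in electronic energy and a barrier is measured from the separated molecules, save where something else is named. The saddle point stands at a 35.6 kcal/mol barrier above the separated molecules, in electronic energy at ωB97M-V/def2-TZVP//B3LYP-D3(BJ)/def2-SVP in the gas phase.

Now the kind of energy changes while the structures stay the same. With the zero-point term included, the step carries a 33.4 kcal/mol barrier above the separated molecules, in electronic energy with zero-point energy at ωB97M-V/def2-TZVP//B3LYP-D3(BJ)/def2-SVP in the gas phase. Enthalpy comes next, with a 32.4 kcal/mol barrier above the separated molecules, in enthalpy at ωB97M-V/def2-TZVP//B3LYP-D3(BJ)/def2-SVP in the gas phase. For free energy, the calculation places a 44.3 kcal/mol barrier above the separated molecules, in free energy (harmonic, 1 atm) at ωB97M-V/def2-TZVP//B3LYP-D3(BJ)/def2-SVP in the gas phase on the step. The treatment of low modes after Grimme gives each vibration an entropy between that of a harmonic oscillator and that of a free rotor, closer to the rotor the softer the vibration, while zero-point energy and enthalpy stay harmonic. With that treatment, the step has a 44.9 kcal/mol barrier above the separated molecules, in free energy (low modes after Grimme, 1 atm) at ωB97M-V/def2-TZVP//B3LYP-D3(BJ)/def2-SVP in the gas phase. The standard state is the remaining choice. The harmonic treatment then gives a 42.4 kcal/mol barrier above the separated molecules, in free energy (harmonic, 1 M) at ωB97M-V/def2-TZVP//B3LYP-D3(BJ)/def2-SVP in the gas phase. The low-mode treatment gives a 43.0 kcal/mol barrier above the separated molecules, in free energy (low modes after Grimme, 1 M) at ωB97M-V/def2-TZVP//B3LYP-D3(BJ)/def2-SVP in the gas phase.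

The same ladder exists on the level of the geometry itself. There, going from electronic energy to electronic energy with zero-point energy at B3LYP-D3(BJ)/def2-SVP in the gas phase lowers the barrier, counted from the separated molecules, by 2.2 kcal/mol, and going from electronic energy to enthalpy at B3LYP-D3(BJ)/def2-SVP in the gas phase lowers the barrier, counted from the separated molecules, by 3.2 kcal/mol. For the two free energies at the first standard state, going from electronic energy to free energy (harmonic, 1 atm) at B3LYP-D3(BJ)/def2-SVP in the gas phase raises the barrier, counted from the separated molecules, by 8.7 kcal/mol, and going from electronic energy to free energy (low modes after Grimme, 1 atm) at B3LYP-D3(BJ)/def2-SVP in the gas phase raises the barrier, counted from the separated molecules, by 9.3 kcal/mol. For the other standard state, going from electronic energy to free energy (harmonic, 1 M) at B3LYP-D3(BJ)/def2-SVP in the gas phase raises the barrier, counted from the separated molecules, by 6.8 kcal/mol, and going from electronic energy to free energy (low modes after Grimme, 1 M) at B3LYP-D3(BJ)/def2-SVP in the gas phase raises the barrier, counted from the separated molecules, by 7.4 kcal/mol.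

The last thing to vary is the method, with the geometries held fixed. Level after level on the same structures (the saddle point and the minima on both sides, from B3LYP-D3(BJ)/def2-SVP), the barrier in electronic energy above the separated molecules in the gas phase reads 23.9 kcal/mol at B3LYP-D3(BJ)/def2-SVP, 25.7 kcal/mol at B3LYP-D3(BJ)/6-31G(d), 23.7 kcal/mol at PBE0-D3(BJ)/def2-TZVP, 32.2 kcal/mol at ωB97X-D/6-311+G(d,p) and 35.6 kcal/mol at ωB97M-V/def2-TZVP. Three comparisons then set a single level against the level of the geometry. First, in electronic energy in the gas phase, the change from B3LYP-D3(BJ)/def2-SVP to B3LYP-D3(BJ)/6-31G(d)//B3LYP-D3(BJ)/def2-SVP raises the barrier, counted from the separated molecules, by 1.8 kcal/mol. Second, in electronic energy in the gas phase, the change from B3LYP-D3(BJ)/def2-SVP to PBE0-D3(BJ)/def2-TZVP//B3LYP-D3(BJ)/def2-SVP moves the barrier, counted from the separated molecules, by 0.2 kcal/mol: the two values count as about the same. Third, in electronic energy in the gas phase, the change from B3LYP-D3(BJ)/def2-SVP to ωB97X-D/6-311+G(d,p)//B3LYP-D3(BJ)/def2-SVP raises the barrier, counted from the separated molecules, by 8.3 kcal/mol.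

The path ends at `Cc1ccccc1-c1ccoc1` and `CC`. The geometry's level assigns it a reaction energy that comes to -42.7 kcal/mol between the minima at the two ends of the path, in electronic energy at B3LYP-D3(BJ)/def2-SVP in the gas phase. The calculation also assigns it a reaction energy that comes to -39.4 kcal/mol between the minima at the two ends of the path, in electronic energy at ωB97M-V/def2-TZVP//B3LYP-D3(BJ)/def2-SVP in the gas phase.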